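A: On seeing `C/[CH:5]=[CH:9]\[C:8](C)=[CH:7]/N` beside `C[CH:5]1[CH:9]=[C:8](C)[CH:7]1N`, the forecaster thought of a thermal four-electron ring closure. The chain runs C5, C9, C8, C7. C7-C5 forms between its two ends, and the product is a ring of four carbon atoms.

B: What else do the drawings show?

A: C8-C7 drops to a single bond. C9-C5 drops to a single bond. C8-C9 rises to a double bond. C7 carries the amino group, C8 a methyl group, and C5 the other methyl group.

B: How did the forecaster get from there to a barrier?

A: The forecaster reasoned that the closure should cost energy overall, since a small ring with one isolated double bond would replace an open conjugated chain. It reasoned that the amino group on C7 would stabilise the open form by donating into the chain. The forecaster argued that this donation would be lost once C7 is saturated, so that the barrier should go up. The methyl group on C8 was expected to matter hardly at all. The methyl group on C5 was expected to destabilise the reactant somewhat, which should offset part of the amino effect. The barrier was expected to come out slightly above that of an unsubstituted chain.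

B: And the geometry of the saddle point?

A: The forecaster pictured a new bond that would be moderately advanced there. The ends of the chain were expected to pyramidalise while the middle bond would shorten. The forecaster inferred a product-like saddle point from the energy cost it assumed for the step.

B: Then start with the geometry. How close are the two ends?

A: The optimised saddle point, where the reacting atoms form a ring of four atoms, has a C7-C5 distance of 2.30 Å at the transition state. The forecast of 2.15 Å for C7-C5 is 0.15 Å shorter than the calculated value and counts as a hit. For scale, the closed ring has a C7-C5 distance of 1.59 Å at the product end of the path.

B: What do bond orders and charges mean in this case?

A: A word on definitions: the bond orders are of Wiberg's kind, in the IAO basis and the charges are IAO charges, at B3LYP-D3(BJ)/def2-SVP. The new bond appears as C7-C5 with a bond order of 0.48 at the transition state. Around the ring one finds C8-C7 with a bond order of 1.24, C8-C9 with a bond order of 1.56 and C9-C5 with a bond order of 1.34.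

B: Does charge build up on the two ends?

A: On one end the analysis gives -0.03 e on C7 at the reactant end of the path and 0.00 e on C7 at the transition state. The other end carries -0.15 e on C5 at the reactant end of the path and -0.17 e on C5 at the transition state.

B: How does the path itself look?

A: In the calculation the path runs in one stage. Counted by bond order, C7-C5 stands at 48% of its change in bond order at the transition state.

B: Where along the path does that place the saddle point?

A: The blind forecast that the transition state would be late does not hold: the saddle point is central.

B: Now the energies. What is the convention?

A: For everything that comes next, barriers are counted from the minimum at the reactant end of the path; unless something else is named they are given in electronic energy, in the gas phase, at ωB97M-V/def2-TZVP//B3LYP-D3(BJ)/def2-SVP. The two ends of the path are separated by an 8.9 kcal/mol reaction energy in electronic energy between the minima at the two ends of the path at ωB97M-V/def2-TZVP//B3LYP-D3(BJ)/def2-SVP in the gas phase.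

B: And the climb?

A: The closure has a 57.4 kcal/mol barrier in electronic energy above the minimum at the reactant end of the path at ωB97M-V/def2-TZVP//B3LYP-D3(BJ)/def2-SVP in the gas phase. On that height, the blind forecast of 41.0 kcal/mol for the barrier in electronic energy above the minimum at the reactant end of the path at ωB97M-V/def2-TZVP//B3LYP-D3(BJ)/def2-SVP in the gas phase lies 16.4 kcal/mol under the calculated value.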